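The groups at the reacting atoms can be read directly from the reaction as drawn, `Clc1ccc[c:9]([N+:4]#[C-:3])c1>>Clc1ccc[c:9]([C:3]#[N:4])c1`. As drawn, from left to right, this step is a rearrangement of an isocyanide to a nitrile. The reactant is an aryl isocyanide that carries a chlorine on its ring, and the product is the nitrile on that same ring. The benzene ring has six carbons. Four of them carry a hydrogen, one carries the chlorine, and the sixth bears the reacting group. That sixth carbon is C9. Each of its two ring neighbours carries a hydrogen, and the chlorine stands meta to C9, on a ring carbon joined to one of those neighbours. The ring position para to C9 carries a hydrogen as well.

In the reactant, C9 is joined by a single bond to N4, and N4 is joined by a triple bond to C3. N4 bears a formal positive charge and C3 a formal negative charge. C3 is the terminal atom here, with neither a hydrogen nor any other group on it. In the product, C9 is joined by a single bond to C3, and C3 is joined by a triple bond to N4. N4 is now the terminal atom, and neither atom bears a formal charge. The triple bond between these two atoms is drawn on both sides.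

Between the two structures, C9-C3 forms and C9-N4 breaks. These are the two bonds that change, one forming and one breaking. The two drawings fix the connectivity at the ends of the step and say nothing of the route between them. No atom enters or leaves, as reactant and product are one molecule each and hold the same atoms. The chlorine and the four ring hydrogens keep their ring positions in both structures, and C9 keeps both of its ring neighbours. The change as drawn therefore lies entirely at C9 and the two-atom group it carries, which is attached through N4 on the reactant side and through C3 on the product side.

At B3LYP-D3(BJ)/def2-SVP in the gas phase: electronic energies, counted from the minimum at the reactant end of the path; a bond's progress is the share made of its change in Wiberg bond order between the path's two ends. This step's barrier is 42.3 kcal/mol and its reaction energy -19.2 kcal/mol. At the saddle point C9-C3 measures 1.64 Å (bond order 0.68) and C9-N4 measures 1.78 Å (bond order 0.45). 60%: so far, on the mean, the two forming and breaking bonds have come at the saddle point; over 195 steps of the class, computed alike, the median is 61%, and the middle eight tenths run from 53% to 62%: this step lies inside that span. Three classes, computed alike and ordered by their median reaction energies, each with that median and, behind it, the median of how far the bonds have come at its saddle points: a 1,3-dipolar cycloaddition of an azomethine ylide to an alkene, 258 steps: -43.0 kcal/mol, 27%; this step's class, 195 steps: -19.3 kcal/mol, 61%; a loss of carbon dioxide from a 1,3,4-oxathiazol-2-one to a nitrile sulfide, 44 steps: +8.6 kcal/mol, 62%. A next step of this step's class has 8 points to allow for around the class's median: eight of ten or more of its steps keep within that.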